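`Fc1c(F)c(F)c([C@@H:5]2[CH:9]=[CH:8][CH2:3]2)c(F)c1F>>Fc1c(F)c(F)c(/[CH:5]=[CH:9]/[CH:8]=[CH2:3])c(F)c1F`

`c1ccc(C[C@H:5]2[CH:9]=[CH:8][CH2:3]2)cc1>>c1ccc(C/[CH:5]=[CH:9]/[CH:8]=[CH2:3])cc1`

The two reactions drawn here belong to one class: read from left to right, each is an electrocyclic ring opening of a cyclobutene.

The ring and its reacting atoms are the same in the pentafluorophenyl member and the benzyl member. Each starting molecule is a cyclobutene, a ring of four carbons holding one double bond. Going round the ring as labelled, C5 is joined to C9, C9 is double-bonded to C8, C8 is joined to C3, and C3 is joined back to C5. C9 and C8 each carry one hydrogen, C3 is a methylene, and C5 carries one hydrogen and the group that differs. In both reactions the ring opens at C5-C3, and that single bond breaks. C5-C9 rises to a double bond, C8-C3 rises to a double bond, and C9-C8 drops to a single bond. The one change from member to member is the group on C5, and C5 is an atom that loses a bond in this step. In the pentafluorophenyl member, C5 is bonded straight to a benzene ring whose five remaining positions all carry fluorine. In the benzyl member, C5 is bonded to a methylene that carries a phenyl ring, with one carbon between that ring and C5. Each product is an open-chain diene with the carbons in the row C5, C9, C8, C3. C3 is the terminal methylene, and the C5-C9 double bond is drawn trans, with the group on C5 and C8 on opposite sides.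

The level and the medium stay the same throughout: B3LYP-D3(BJ)/def2-SVP, in the gas phase; both members' barriers are counted from the reactant at its lowest located minimum; two barriers that lie 1.0 kcal/mol or less apart count as too close to call; both kinds of energy rest on the geometries computed at B3LYP-D3(BJ)/def2-SVP, and the harmonic frequencies are computed there too; for the free energies every molecule counts as an ideal gas at 1 atm and 298.15 K.

In electronic energy the barrier is 28.2 kcal/mol for the pentafluorophenyl member and 33.4 kcal/mol for the benzyl member, a gap of 5.2 kcal/mol with the pentafluorophenyl member as the lower.

The barriers in free energy are 26.3 kcal/mol for the pentafluorophenyl member and 31.1 kcal/mol for the benzyl member: the pentafluorophenyl member has the lower barrier, by 4.8 kcal/mol.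

With the change of the kind of energy the pentafluorophenyl member's barrier moves by -1.9 kcal/mol and the benzyl member's by -2.3 kcal/mol; the gap between the two, counted as the benzyl member's barrier less the pentafluorophenyl member's, changes from +5.2 kcal/mol to +4.8 kcal/mol, by 0.4 kcal/mol.

Across 177 counted pairs of 120 reactions in this class, the same change of the kind of energy moves a barrier by 1.7 kcal/mol in the median and a pair's gap by 0.4 kcal/mol, sizes without sign; eight of ten gaps move by 0.7 kcal/mol or less; the order that is called in electronic energy, in 110 pairs, stands in free energy in 100, is turned round in none and is too close to call in 10; this pair is one of those counted.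

As for a further pair of this class, the gap in electronic energy stands for the gap in free energy, give or take 0.7 kcal/mol in eight cases of ten; a barrier by itself moves by 1.7 kcal/mol in the median, at least twice as far as a gap (0.4 kcal/mol); none of these numbers says how accurate the harmonic treatment is.

Here the gap moves by 0.4 kcal/mol, which is within the allowance of 0.7 kcal/mol; the pentafluorophenyl member has the lower barrier in electronic energy and in free energy alike: the order holds.

How often such an estimate holds was counted on some computed cases of the class; for further cases it may hold less often.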